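The bonds to be made and broken are named by the atom labels of the reaction `[H]/N=[CH:6]/[C@@H:9](C)[C@@H:1](C)[N:3](C)O>>C/[CH:9]=[CH:1]\C.[H]/N=[CH:6]/[N:3](C)O`. The steps of one class all share one pattern of changing bonds between the same elements; in this step a carbon-nitrogen bond forms, a carbon-carbon bond breaks, a carbon-nitrogen bond breaks and a carbon-carbon single bond becomes a double bond; the members are steps that start from one molecule, taken from two public data sets and computed anew. For the class it counts which bonds change and which of them share an atom, nothing else in the molecule; no member has more than 10 non-hydrogen atoms. The reactant is one open-chain molecule, an imine joined through its carbon to a hydroxylamine nitrogen by way of two carbons: N3, C1, C9 and C6 run in a chain, with N3 and C6 at its two ends. C6 bears one hydrogen and the double bond to the imine nitrogen, which carries a hydrogen of its own. C9 and C1 are stereocentres, and each bears one hydrogen and one methyl group. N3 bears a methyl group and a hydroxyl group. N3-C6 forms, C9-C6 and C1-N3 break, and C1-C9 rises to a double bond. At the saddle point the reacting atoms N3, C6, C9 and C1 form a ring of four atoms. Two molecules result. One is a butene, with the new double bond between C9 and C1 and its two methyl groups cis across that bond. The other is an amidine: C6 now bears N3, with its methyl and hydroxyl groups, where C9 stood. In this class one molecule passes through the saddle point; level, geometries and harmonic frequencies: B3LYP-D3(BJ)/def2-SVP, gas phase; both barriers count from the minimum at the reactant end of the path. A barrier with zero-point energy is the electronic barrier plus the change in the energy that vibrations retain at absolute zero. With zero-point energy the barrier of this step reads 61.8 kcal/mol, in electronic energy 64.6 kcal/mol: they differ by the correction, -2.8 kcal/mol. In the 387 steps counted for this class the median correction is -2.6 kcal/mol, four in five from -3.4 kcal/mol to -1.6 kcal/mol; this step's correction lies inside that range. A margin of 1.0 kcal/mol around the electronic barrier less 2.6 kcal/mol took in at least four in five of these steps: keep it for a further step. For this step the median correction gives 62.0 kcal/mol, the computed barrier 61.8 kcal/mol: a gap of 0.2 kcal/mol, inside the margin.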